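Question: in the step `C[C:4]1=[CH:6][C:1](=O)[C@:7]1(C)C1CC1>>C/[C:4]([CH:6]=[C:1]=O)=[C:7](\C)C1CC1`, which bonds change between the labelled atoms, and how far does the barrier of this step depend on the kind of calculation? A methyl group sits on C4, a hydrogen on C6 and a carbonyl oxygen on C1, while C7 carries a methyl group and a cyclopropyl group. As drawn, from left to right, this step is an electrocyclic ring opening of a cyclobutenone to a vinylketene.

In the reactant, four carbons make up the ring, in the sequence C1, C6, C4, C7 and back to C1. C4 and C6 are joined by the ring's carbon-carbon double bond. C1 is the carbonyl carbon, bonded to C6 and C7. C7 is the saturated carbon of this ring and a stereocentre as drawn: it is bonded to C1 and C4 and to its two substituents, so it bears no hydrogen. The cyclopropyl group stands on C7, and none of the bonds in its own ring change.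

Four bonds change in the step. C1-C7 breaks, and the four-membered ring is lost with it. C1-C6 rises to a double bond. C4-C7 rises to a double bond. C6-C4 drops to a single bond. No bond forms between two atoms that were previously unbonded.

What is new in the product `C/[C:4]([CH:6]=[C:1]=O)=[C:7](\C)C1CC1` is the ketene unit, in which C1 bears the oxygen and C6 through two double bonds, and the double bond that now links C4 to C7. C7 is no longer a stereocentre; it keeps its methyl and cyclopropyl groups as an alkene carbon.

Barriers from the reactant at its lowest located minimum, in electronic energy, in the gas phase, on geometries optimised at B3LYP-D3(BJ)/def2-SVP. -0.3 kcal/mol: by so much this step's barrier moves from B3LYP/def2-SVP, 29.7 kcal/mol, to B3LYP-D3(BJ)/def2-SVP, 29.4 kcal/mol. The 578 steps of its class computed alike show -0.5 kcal/mol in the median for that change, eight of ten between -1.3 kcal/mol and +0.1 kcal/mol: this step lies inside that span. The class's median move, -0.5 kcal/mol, is small: what counts on a next step of this class computed alike is the allowance: the barrier at B3LYP/def2-SVP with the median added came within 0.8 kcal/mol of the barrier at B3LYP-D3(BJ)/def2-SVP in eight of ten or more of these steps. For this step the sum is 29.2 kcal/mol and the barrier at B3LYP-D3(BJ)/def2-SVP 29.4 kcal/mol: 0.2 kcal/mol apart, within the allowance.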